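The reactant side holds a single molecule, `N#CC(=O)[CH:3]=[O:8]`: a cyano group bonded to a ketone carbonyl carbon, which in turn carries an aldehyde group. The product side, `N#CC([O-])=[C+:3][OH:8]`, keeps the cyano group and the carbon chain, while the aldehyde hydrogen now stands on the former aldehyde oxygen. Along the step O8-H3 forms and C3-H3 breaks, and the reacting atoms form a ring of three atoms at the transition state.

In e, and in the order reactant end of the path, transition state, product end, the named atoms bear these IAO charges, at B3LYP-D3(BJ)/def2-SVP: C3 0.22, 0.03, 0.03; H3 0.11, 0.40, 0.40; O8 -0.29, -0.37, -0.31. C3 is the aldehyde carbon, joined to the ketone carbon, and is drawn in the product with a formal positive charge; in the calculation on the way to the transition state C3 has become more negative by 0.19 e: the largest such shift among the named atoms. H3 is the aldehyde hydrogen, the atom that passes from that carbon to the oxygen beside it, and the largest shift toward positive charge among the named atoms on the way to the transition state is H3's: 0.29 e.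

The Wiberg bond orders (IAO basis, at B3LYP-D3(BJ)/def2-SVP) of the bonds that change among the named atoms, again at the reactant end of the path, the transition state and the product end: O8-H3 0.07, 0.34, 0.82; C3-H3 0.90, 0.48, 0.00; O8-C3 1.98, 1.79, 1.51. As drawn, the ketone C=O also drops to a single bond, and the bond from the ketone carbon to C3 rises to a double bond. A synchronicity of 1 would mean that the bonds that form or break (O8-H3 and C3-H3) have all gone through the same share of their change in bond order at the transition state; it is 0.86, and the bonds that only change their order are not counted in it. The transition state has a single imaginary frequency of 2107i cm-1; of the stretching of the two forming and breaking bonds in that mode O8-H3 makes up the largest share, 70%. The Wiberg orders of an atom's own changing bonds, summed at the reactant end of the path, then at the transition state, then at the product end: C3 (C3-H3 and O8-C3): 2.88, 2.27, 1.51, with a value at the transition state that is neither its lowest nor its highest by as much as 0.10; H3 (O8-H3 and C3-H3): 0.97, 0.82, 0.82, with a value at the transition state that is neither its lowest nor its highest by as much as 0.10.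

For this passage of the aldehyde hydrogen across the carbonyl group of the aldehyde, the computed profile shows a barrier in electronic energy above the minimum at the reactant end of the path at ωB97M-V/def2-TZVP//B3LYP-D3(BJ)/def2-SVP in the gas phase that comes to 82.2 kcal/mol.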